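`F[C:4]1=[CH:3][CH2:2][N:1]=[N:8][C@H:6]1c1ccccc1>>F/[C:4]([CH:3]=[CH2:2])=[CH:6]\c1ccccc1.[N:1]#[N:8]`

`N#CC[C:4]1=[CH:3][CH2:2][N:1]=[N:8][C@H:6]1c1ccccc1>>N#CC/[C:4]([CH:3]=[CH2:2])=[CH:6]\c1ccccc1.[N:1]#[N:8]`

The two reactions shown share their class: either one, taken from left to right as drawn, is a retro-Diels-Alder loss of dinitrogen from a 3,6-dihydropyridazine to a diene.

One group separates the two drawings: on C4 the fluoro member carries a fluorine atom, and the cyanomethyl member carries a cyanomethyl group, bound through its methylene carbon, with the cyano group on that carbon. On the left-hand side of each reaction stands a single six-membered ring, closed through C4, C3, C2, N1, N8 and C6. It has a double bond between N1 and N8 and another between C3 and C4, and C6 bears a phenyl ring. On the right-hand side stand two separate molecules: dinitrogen, made of N1 and N8, and an open-chain diene that ends in a methylene carbon at C2 and in the phenyl-bearing carbon C6.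

In both reactions the ring opens at two places: C2-N1 breaks and C6-N8 breaks. The right-hand side has new multiple bonds in their place. C2-C3 rises to a double bond, and C4-C6 rises to a double bond. C3-C4 drops to a single bond, and N8-N1 becomes a triple bond.

The changed group stands on C4 on both sides. That carbon is an atom whose bonds to C3 and C6 change, and it is next to C6, which holds one of the two breaking bonds. In the diene, C4 is an inner carbon, joined to both C3 and C6.

The reaction energies compared are electronic ones, for the gas phase; lower means more negative or less positive, and a lower member is named only where the two differ by more than 1.0 kcal/mol; both reaction energies are defined alike: the difference between the separate, relaxed molecules of the two sides, with the left-hand side subtracted; at neither level is a structure relaxed again: reactants and products stand as optimised at B3LYP-D3(BJ)/def2-SVP.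

At B3LYP-D3(BJ)/def2-SVP, -39.6 kcal/mol is computed as the reaction energy of the fluoro member, -33.9 kcal/mol as that of the cyanomethyl member: the fluoro member is lower in reaction energy by 5.7 kcal/mol.

The fluoro member has a reaction energy of -44.7 kcal/mol at B3LYP-D3(BJ)/def2-TZVP, the cyanomethyl member one of -40.2 kcal/mol; the fluoro member's reaction energy is the lower of the two, by 4.5 kcal/mol.

On paper, the cyanomethyl member's reaction forwards and the fluoro member's backwards add up to an exchange, whose energy is the cyanomethyl member's reaction energy less the fluoro member's.

The fluoro member's reaction energy shifts by -5.1 kcal/mol between B3LYP-D3(BJ)/def2-SVP and B3LYP-D3(BJ)/def2-TZVP; the cyanomethyl member's shifts by -6.3 kcal/mol; the difference was +5.7 kcal/mol and becomes +4.5 kcal/mol: a change of 1.2 kcal/mol.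

Within the class (315 counted pairs from 253 reactions), a reaction energy shifts by 6.1 kcal/mol in the median, a difference by 0.3 kcal/mol (sizes only); eight in ten differences change by 0.7 kcal/mol at most; a lower member is named at B3LYP-D3(BJ)/def2-SVP in 240 pairs; at B3LYP-D3(BJ)/def2-TZVP that member stays lower in 224, gives way in none, and the call is too close in 16; this pair was itself counted for the class.

Looking ahead to the next pair of this class, estimate the difference at B3LYP-D3(BJ)/def2-TZVP by the one at B3LYP-D3(BJ)/def2-SVP; eight times out of ten the two lie within 0.7 kcal/mol; the lower member stays the lower in 224 of 240 pairs that can be ranked; one reaction energy alone shifts by 6.1 kcal/mol in the median, at least double the 0.3 kcal/mol of a difference; whether either level is right in itself, these counts do not say.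

Held against that rule, this pair's difference changes by 1.2 kcal/mol, outside the rule's 0.7 kcal/mol; and the fluoro member keeps the lower reaction energy from B3LYP-D3(BJ)/def2-SVP to B3LYP-D3(BJ)/def2-TZVP.

How often such an estimate holds was counted on some computed cases of the class; for further cases it may hold less often.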